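In the reactant `C[Se@@:9]([CH2:7][C:8](C(F)(F)F)=[CH2:5])=[O:4]`, Se9 carries a methyl group, the oxygen O4 and the methylene carbon C7. C7 is joined to C8, which bears the trifluoromethyl group and the terminal methylene carbon C5. The step as drawn is `C[Se@@:9]([CH2:7][C:8](C(F)(F)F)=[CH2:5])=[O:4]>>C[Se:9][O:4][CH2:5][C:8](C(F)(F)F)=[CH2:7]`. The step drawn here, read from left to right, is a [2,3]-sigmatropic rearrangement of an allylic sulfoxide or selenoxide (the Mislow-Evans type). C5-O4 forms and C7-Se9 breaks, while C8-C7 rises to a double bond and C5-C8 drops to a single bond. Se9-O4 also drops to a single bond. At the transition state the reacting atoms form a ring of five atoms.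

The forecaster reasoned that the step should be facile because C7-Se9 would be long and weak and the oxygen highly nucleophilic. The trifluoromethyl group was expected to make C5 more electrophilic and so to ease the barrier slightly. For the reaction energy, the forecaster argued that the new carbon-oxygen bond should compensate for the lost selenium-oxygen double bond. Relief of the polar selenoxide was expected to help, and the trifluoromethyl group was expected to have a small effect on this energy.

How high the climb is comes next. The level is ωB97M-V/def2-TZVP//B3LYP-D3(BJ)/def2-SVP in the gas phase and the energies are given in electronic energy, unless something else is named; a barrier is counted from the reactant at its lowest located minimum. The calculation gives a barrier in electronic energy above the reactant at its lowest located minimum at ωB97M-V/def2-TZVP//B3LYP-D3(BJ)/def2-SVP in the gas phase that comes to 15.1 kcal/mol. The blind forecast of 13.0 kcal/mol for the barrier in electronic energy above the reactant at its lowest located minimum at ωB97M-V/def2-TZVP//B3LYP-D3(BJ)/def2-SVP in the gas phase was 2.1 kcal/mol too low.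

Zero-point energy comes in next, with a barrier in electronic energy with zero-point energy above the reactant at its lowest located minimum at ωB97M-V/def2-TZVP//B3LYP-D3(BJ)/def2-SVP in the gas phase that comes to 14.8 kcal/mol. The step to enthalpy brings a barrier in enthalpy above the reactant at its lowest located minimum at ωB97M-V/def2-TZVP//B3LYP-D3(BJ)/def2-SVP in the gas phase that comes to 14.3 kcal/mol. The harmonic treatment then yields a barrier in free energy (harmonic, 1 atm) above the reactant at its lowest located minimum at ωB97M-V/def2-TZVP//B3LYP-D3(BJ)/def2-SVP in the gas phase that comes to 15.8 kcal/mol. The treatment of the low modes leads to a barrier in free energy (low modes after Grimme, 1 atm) above the reactant at its lowest located minimum at ωB97M-V/def2-TZVP//B3LYP-D3(BJ)/def2-SVP in the gas phase that comes to 15.3 kcal/mol. The standard state of a free energy for a dissolved species is a fixed molar concentration, whereas for a gas it is a fixed pressure. On the molar standard state, the harmonic treatment shows a barrier in free energy (harmonic, 1 M) above the reactant at its lowest located minimum at ωB97M-V/def2-TZVP//B3LYP-D3(BJ)/def2-SVP in the gas phase that comes to 15.8 kcal/mol. The low-mode treatment shows a barrier in free energy (low modes after Grimme, 1 M) above the reactant at its lowest located minimum at ωB97M-V/def2-TZVP//B3LYP-D3(BJ)/def2-SVP in the gas phase that comes to 15.3 kcal/mol.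

The structures now stay fixed while the method changes: keeping the structures of the saddle point and of the minima on both sides as B3LYP-D3(BJ)/def2-SVP gave them, the barrier in electronic energy above the reactant at its lowest located minimum in the gas phase is 8.0 kcal/mol at B3LYP-D3(BJ)/def2-SVP, 8.1 kcal/mol at B3LYP-D3(BJ)/6-31G(d), 15.1 kcal/mol at M06-2X/def2-TZVP, 13.3 kcal/mol at ωB97X-D/def2-SVP and 15.1 kcal/mol at ωB97M-V/def2-TZVP. Against the geometry's own level, in electronic energy in the gas phase, the change from B3LYP-D3(BJ)/def2-SVP to B3LYP-D3(BJ)/6-31G(d)//B3LYP-D3(BJ)/def2-SVP moves the barrier, counted from the reactant at its lowest located minimum, by 0.1 kcal/mol, which counts as about the same. A change of functional offers a further contrast: in electronic energy in the gas phase, the change from B3LYP-D3(BJ)/def2-SVP to M06-2X/def2-TZVP//B3LYP-D3(BJ)/def2-SVP raises the barrier, counted from the reactant at its lowest located minimum, by 7.1 kcal/mol. Likewise, in electronic energy in the gas phase, the change from B3LYP-D3(BJ)/def2-SVP to ωB97X-D/def2-SVP//B3LYP-D3(BJ)/def2-SVP raises the barrier, counted from the reactant at its lowest located minimum, by 5.3 kcal/mol.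

Continuum solvent comes last: going from the gas phase to a conductor-like polarizable continuum model of acetonitrile at B3LYP-D3(BJ)/def2-SVP, in electronic energy, raises the barrier, counted from the reactant at its lowest located minimum, by 2.0 kcal/mol. With the second model, going from the gas phase to the SMD (solvation model based on density) continuum model of acetonitrile at B3LYP-D3(BJ)/def2-SVP, in electronic energy, raises the barrier, counted from the reactant at its lowest located minimum, by 1.4 kcal/mol. Turning to the other solvent, going from the gas phase to a conductor-like polarizable continuum model of toluene at B3LYP-D3(BJ)/def2-SVP, in electronic energy, raises the barrier, counted from the reactant at its lowest located minimum, by 1.1 kcal/mol. Its second model completes the set: going from the gas phase to the SMD (solvation model based on density) continuum model of toluene at B3LYP-D3(BJ)/def2-SVP, in electronic energy, moves the barrier, counted from the reactant at its lowest located minimum, by 0.6 kcal/mol, which counts as about the same.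

The step has a reaction energy in electronic energy between the minima at the two ends of the path at ωB97M-V/def2-TZVP//B3LYP-D3(BJ)/def2-SVP in the gas phase that comes to -13.3 kcal/mol. It also has a reaction energy in electronic energy between the minima at the two ends of the path at B3LYP-D3(BJ)/def2-SVP in the gas phase that comes to -17.7 kcal/mol. The calculation adds a reaction energy in electronic energy between the separate, relaxed molecules of the two sides at ωB97M-V/def2-TZVP//B3LYP-D3(BJ)/def2-SVP in the gas phase that comes to -14.3 kcal/mol. The blind forecast of -8.0 kcal/mol for the reaction energy in electronic energy between the separate, relaxed molecules of the two sides at ωB97M-V/def2-TZVP//B3LYP-D3(BJ)/def2-SVP in the gas phase was 6.3 kcal/mol too high.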